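How does this step run: `C=[CH:2][C:1](=O)[C:6](=C)[O:7]O>>C=[CH:2][C:6](=C)[C:1](=O)[O:7]O`?

Let us begin with what is drawn. In `C=[CH:2][C:1](=O)[C:6](=C)[O:7]O` the carbonyl carbon C1 carries C2, the inner carbon of a vinyl group, and it is bonded to C6. C6 bears a methylene end and O7, the inner oxygen of a hydroperoxy group. In `C=[CH:2][C:6](=C)[C:1](=O)[O:7]O` C6 keeps its methylene end and holds both C2 and C1, while the carbonyl carbon C1 holds O7. So C6-C2 forms and C1-O7 forms; C1-C2 breaks and C6-O7 breaks. At the transition state the reacting atoms form a ring of four atoms.

The forecaster reasoned that the new carbon-oxygen bond beside the carbonyl and the conjugated diene should make the step clearly downhill. The forecaster judged that the large reorganization would keep the transition state near the middle. The forecaster pictured the lone pair of O7 reaching for the electrophilic carbon C1 first. It reasoned that O7 would bridge C1 and C6 and that C2 would only then slide from C1 onto C6. The forecaster expected two distinguishable stages along the path, oxygen bridging and then carbon migration. The forecaster argued that a four-center exchange would break considerable bonding at the transition state. It judged that O7 would be no exceptional bridging atom, so the barrier should lie above typical pericyclic values.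

Now for the calculation: what follows is electronic energy at B3LYP-D3(BJ)/def2-SVP in the gas phase wherever nothing else is named, with each barrier counted from the minimum at the reactant end of the path. Keep in mind that the charges are IAO charges and the bond orders are of Wiberg's kind, in the IAO basis.

Watch O7 between C6 and C1: at 25% of the stretch of the path in which the bonds change the electronic energy at B3LYP-D3(BJ)/def2-SVP in the gas phase is 71.9 kcal/mol above the minimum at the reactant end of the path, with C6-C2 at 2.42 Å (bond order 0.02), C1-O7 at 1.98 Å (0.22), C1-C2 at 1.50 Å (0.97), C6-O7 at 2.05 Å (0.56).

Where does the transition state lie? The transition state lies at 49% of the stretch of the path in which the bonds change. The blind forecast that the transition state would be central holds: the four forming and breaking bonds have made 46% of their change in bond order at the transition state, on average: by that measure (under 40% early, over 60% late) it is central; where it lies on the way, in per cent of the stretch, is another measure.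

The climb comes out as a barrier in electronic energy above the minimum at the reactant end of the path at ωB97M-V/def2-TZVP//B3LYP-D3(BJ)/def2-SVP in the gas phase that comes to 93.9 kcal/mol. The path itself carries a barrier in electronic energy above the minimum at the reactant end of the path at B3LYP-D3(BJ)/def2-SVP in the gas phase that comes to 93.7 kcal/mol. For the height, the blind forecast of 47.0 kcal/mol for the barrier in electronic energy above the minimum at the reactant end of the path at B3LYP-D3(BJ)/def2-SVP in the gas phase lies 46.7 kcal/mol under the calculated value.

Do the bonds change together or one after the other? Along the path C6-C2 lags behind C6-O7. Along the path C1-O7 changes before C1-C2, and along the path C1-C2 and C6-C2 change together. Concerning C1-O7 and C6-C2, the blind forecast that C1-O7 would change before C6-C2 along the path holds: along the path C1-O7 changes before C6-C2. The forecast that the path would run in two stages does not hold: along the path the bonds change in one stage.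

Now turn to C6-C2 and C1-C2: at 100% of the stretch of the path in which the bonds change the electronic energy at B3LYP-D3(BJ)/def2-SVP in the gas phase is 4.9 kcal/mol above the minimum at the reactant end of the path, with C6-C2 at 1.49 Å (bond order 0.99), C1-O7 at 1.37 Å (1.02), C1-C2 at 2.26 Å (0.04), C6-O7 at 2.32 Å (0.02).

At 100% of that stretch the path is not yet at its end: the energy there lies 23.3 kcal/mol above the minimum at the product end of the path. The step has a -18.4 kcal/mol reaction energy in electronic energy between the minima at the two ends of the path at B3LYP-D3(BJ)/def2-SVP in the gas phase.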